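`O=[c:9]1[o:2][n:5][c:4](-[c:8]2ccc(-c3c(F)c(F)c(F)c(F)c3F)o2)[o:7]1`

Look first at what sits on the ring. You have five ring atoms: C9, O2, N5, C4 and O7. C9 carries a carbonyl oxygen outside the ring and is bonded to both O2 and O7. N5 sits between O2 and C4. C4 carries a furan ring through its carbon C8, and the furan carbon on the other side of the furan oxygen bears a pentafluorophenyl group. Here is the whole change as drawn: `O=[c:9]1[o:2][n:5][c:4](-[c:8]2ccc(-c3c(F)c(F)c(F)c(F)c3F)o2)[o:7]1>>O=[C:9]=[O:2].Fc1c(F)c(F)c(-c2cc[c:8]([N:5]=[C:4]=[O:7])o2)c(F)c1F`. As drawn, from left to right, this step is a loss of carbon dioxide from a dioxazolone to an isocyanate (the Lossen type).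

Which bonds have to change? Three break: C8-C4, N5-O2 and C9-O7. One forms: C8-N5. C9 leaves with O2 and its carbonyl oxygen as carbon dioxide, and C4, N5 and O7 remain as the isocyanate group on C8.

How hard should that be, judging by the structures alone? The forecaster reasoned that C8 would migrate readily to the nitrogen. It thought the furan oxygen and the conjugated ring would feed electron density to the migrating carbon. It expected the remote pentafluorophenyl group to raise the barrier only slightly. The forecaster argued that the weak nitrogen-oxygen bond should make ring opening easy. It expected the departing carbon dioxide to ease the saddle point. The forecaster concluded that the barrier would be within reach on warming.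

And the overall energy? The forecaster reasoned that losing the weak nitrogen-oxygen bond would release much energy. It expected carbon dioxide and the isocyanate to bring strong double bonds, and it guessed the step would run strongly downhill.

Now to the energies: what follows is electronic energy at ωB97M-V/def2-TZVP on geometries from B3LYP-D3(BJ)/def2-SVP in the gas phase, with each barrier counted from the reactant at its lowest located minimum, wherever nothing else is named. How high is the saddle point? The calculation finds a barrier that comes to 43.4 kcal/mol above the reactant at its lowest located minimum, in electronic energy at ωB97M-V/def2-TZVP//B3LYP-D3(BJ)/def2-SVP in the gas phase. The blind forecast of 33.0 kcal/mol for the barrier in electronic energy above the reactant at its lowest located minimum at ωB97M-V/def2-TZVP//B3LYP-D3(BJ)/def2-SVP in the gas phase came out 10.4 kcal/mol too low.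

Keep those structures and change only the level: what do you get? Keeping the structures of the saddle point and of the minima on both sides as B3LYP-D3(BJ)/def2-SVP gave them, the barrier in electronic energy above the reactant at its lowest located minimum in the gas phase is 40.1 kcal/mol at B3LYP-D3(BJ)/def2-SVP, 39.0 kcal/mol at B3LYP/6-31G(d), 38.8 kcal/mol at B3LYP-D3(BJ)/6-31G(d), 48.3 kcal/mol at M06-2X/def2-TZVP and 43.4 kcal/mol at ωB97M-V/def2-TZVP. Now hold the results against the level that made the geometries. Going from B3LYP-D3(BJ)/def2-SVP to B3LYP/6-31G(d)//B3LYP-D3(BJ)/def2-SVP, in electronic energy in the gas phase, lowers the barrier, counted from the reactant at its lowest located minimum, by 1.1 kcal/mol. Next, going from B3LYP-D3(BJ)/def2-SVP to B3LYP-D3(BJ)/6-31G(d)//B3LYP-D3(BJ)/def2-SVP, in electronic energy in the gas phase, lowers the barrier, counted from the reactant at its lowest located minimum, by 1.3 kcal/mol. Finally, going from B3LYP-D3(BJ)/def2-SVP to M06-2X/def2-TZVP//B3LYP-D3(BJ)/def2-SVP, in electronic energy in the gas phase, raises the barrier, counted from the reactant at its lowest located minimum, by 8.2 kcal/mol.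

Where does the step lead? The step delivers a reaction energy of -45.1 kcal/mol between the minima at the two ends of the path, in electronic energy at ωB97M-V/def2-TZVP//B3LYP-D3(BJ)/def2-SVP in the gas phase. Its ends also show a reaction energy of -50.1 kcal/mol between the minima at the two ends of the path, in electronic energy at B3LYP-D3(BJ)/def2-SVP in the gas phase. Next comes a reaction energy of -41.4 kcal/mol between the separate, relaxed molecules of the two sides, in electronic energy at ωB97M-V/def2-TZVP//B3LYP-D3(BJ)/def2-SVP in the gas phase. For the overall energy of the step, the blind forecast of -62.0 kcal/mol for the reaction energy in electronic energy between the separate, relaxed molecules of the two sides at ωB97M-V/def2-TZVP//B3LYP-D3(BJ)/def2-SVP in the gas phase came out 20.6 kcal/mol too low.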